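`C[n:1]1[n:8][n:7][c:2](-c2ccc(-c3ccc(Cl)cc3)cc2)[n:6]1`

Two groups sit on the ring of this tetrazole. A methyl group stands on N1, and a biaryl group stands on C2: a phenylene ring bound to C2, which carries a para-chlorophenyl ring at its far end. The ring itself holds five atoms, four nitrogens and one carbon, in the sequence N1, N8, N7, C2, N6, and N6 closes back onto N1. No ring atom bears a hydrogen. N1 therefore has N8 and N6 as its neighbours in the ring, and C2 has N7 and N6. The chlorine stands on an atom that bears no label.

The reaction as drawn is `C[n:1]1[n:8][n:7][c:2](-c2ccc(-c3ccc(Cl)cc3)cc2)[n:6]1>>C[N-:1][N+:6]#[C:2]c1ccc(-c2ccc(Cl)cc2)cc1.[N:8]#[N:7]`.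

Reading across the arrow, the ring is gone. One reactant gives two products. Two ring bonds must break, C2-N7 and N1-N8, and these two breaks release N8 and N7 as dinitrogen, `[N:8]#[N:7]`. N8-N7, a ring bond in the reactant, stands as a triple bond in that molecule. What remains is the chain of N1, N6 and C2, a nitrile imine, `C[N-:1][N+:6]#[C:2]c1ccc(-c2ccc(Cl)cc2)cc1`. In this chain N1 keeps its methyl group and bears a formal negative charge, N6 bears a formal positive charge, and C2 keeps the biaryl group. C2-N6 stands there as a triple bond as drawn. The reactant is drawn with no formal charges, and the two formal charges of the nitrile imine stand on adjacent atoms. The structures give no height for the barrier to this step, and a calculation has to supply it.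

Each number in a solvent rests on single points at the gas-phase geometries, in electronic energy at B3LYP-D3(BJ)/def2-SVP, and is set against the gas phase; the barrier is counted from the minimum at the reactant end of the path; up to 0.5 kcal/mol counts as about the same.

For the release of dinitrogen from this tetrazole, the calculation finds a barrier of 44.0 kcal/mol in the gas phase.

The conductor-like model raises the barrier by 3.2 kcal/mol in acetonitrile and raises it by 1.8 kcal/mol in toluene.

N6 stays bonded to both N1 and C2 on both sides of the arrow.

SMD raises the barrier by 4.4 kcal/mol in acetonitrile and raises it by 2.8 kcal/mol in toluene.

For acetonitrile SMD leaves the barrier 1.2 kcal/mol above the conductor-like model's, the larger of the two gaps between the models.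

The methyl group and the biaryl group stay on N1 and C2 across the step.

The charges are IAO charges.

The labelled atoms are the ring atoms N1, N8, N7, C2 and N6: C2-N7 and N1-N8 break, while C2-N6 and N8-N7 gain bond order.

At the transition state the labelled atoms bear 0.50 e less charge, signs aside, than at the reactant end of the path.

Of every 100 steps computed alike whose labelled atoms bear over 0.10 e less charge, signs aside, at the transition state, acetonitrile in the conductor-like model lowers the barrier in 31, leaves it about the same in 35 and raises it in 34: this step is one of the 34 with the higher barrier; in SMD acetonitrile raises this step's barrier.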